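The forecaster could see the drawn structures of the step and the atoms that change their bonds, and it could see no energy, no length and no bond order from the calculation. The step as drawn is `COC(OC)/[N:7]=[CH:6]/[CH:8]=[N+:4]=[N-:2]>>COC(OC)[n:7]1[cH:6][cH:8][n:4][n:2]1`.

The step drawn here, read from left to right, is a ring closure of an alpha-diazoimine to a 1,2,3-triazole.

What does the drawing itself settle? On the left an open chain runs from N7 through C6 and C8 to N4 and ends at N2. N7 carries the dimethoxymethyl group, C6 and C8 each bear one hydrogen, and the diazo group places a formal plus on N4 and a formal minus on N2. The product on the right is a five-membered ring. N7-N2 is the new bond that closes it, and the drawing shows no bond that breaks. Written with alternating bonds, the ring has N7-C6 and C8-N4 each dropping to a single bond and C6-C8 rising to a double bond.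

What would one forecast from this alone? The forecaster reasoned that the lone pair on N7 would reach toward the terminal nitrogen N2. The forecaster judged the ring to be much more stable than the open chain, and it concluded that the closure should run strongly downhill. The forecaster inferred its figure for the barrier from that downhill course. It expected N7-N2 to be still long at the transition state, and it expected the chain to be only partly bent. The forecaster concluded that the transition state should stand in the middle of the path.

How high is the barrier? For all energies here, barriers are counted from the reactant at its lowest located minimum; unless something else is named they are given in electronic energy, in the gas phase, at ωB97M-V/def2-TZVP//B3LYP-D3(BJ)/def2-SVP. The calculation arrives at a barrier in electronic energy above the reactant at its lowest located minimum at ωB97M-V/def2-TZVP//B3LYP-D3(BJ)/def2-SVP in the gas phase that comes to 9.7 kcal/mol.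

The blind forecast of 17.0 kcal/mol for the barrier in electronic energy above the reactant at its lowest located minimum at ωB97M-V/def2-TZVP//B3LYP-D3(BJ)/def2-SVP in the gas phase came out 7.3 kcal/mol too high.

Where does the path end? The closure as a whole comes with a reaction energy in electronic energy between the separate, relaxed molecules of the two sides at ωB97M-V/def2-TZVP//B3LYP-D3(BJ)/def2-SVP in the gas phase that comes to -23.6 kcal/mol.

How long is the new bond at the top of the climb? The optimised structure has an N7-N2 distance of 2.21 Å at the transition state.

The forecast of 2.05 Å for N7-N2 came out 0.16 Å too short.

For comparison, the ring has an N7-N2 distance of 1.35 Å at the product end of the path.

What does the transition state look like? For this question, the bond orders are of Wiberg's kind, in the IAO basis and the charges are IAO charges, at B3LYP-D3(BJ)/def2-SVP. At one end of the new bond stands N7 with a charge of -0.35 e at the reactant end of the path, next to N7 with a charge of -0.29 e at the transition state. At its other end stands N2 with a charge of -0.07 e at the reactant end of the path, next to N2 with a charge of -0.04 e at the transition state.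

Along the chain the calculation has a bond order of 0.35 for N7-N2, a bond order of 1.24 for C6-C8 and a bond order of 1.67 for N7-C6. The diazo end of the chain shows a bond order of 2.20 for N4-N2. N7-N2 has made 24% of its change in bond order. Along the path the bonds change in one stage.

The blind forecast that the transition state would be central does not hold: the transition state is early.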